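The ring in which the bonds change holds six reacting atoms at the saddle point of this step: `CS(=O)(=O)/[CH:8]=[CH:1]/[CH:5]=[CH2:9].CO/[CH:6]=[CH:4]/C#N>>CO[C@@H:6]1[C@H:8](S(C)(=O)=O)[CH:1]=[CH:5][CH2:9][C@H:4]1C#N`. The step drawn here, read from left to right, is a Diels-Alder reaction. The four-carbon chain runs C8, C1, C5, C9, and the methylsulfonyl group stands on C8. On the other partner, C6 carries the methoxy group and C4 the cyano group. C9-C4 and C8-C6 are the two new bonds, and they close the ring of the product. C1-C8 and C9-C5 drop to single bonds, C5-C1 rises to a double bond, and C4-C6 drops to a single bond. The saddle point has the exo shape, with the cyano group as the reference group.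

The saddle point and the minima on both sides were optimised at B3LYP-D3(BJ)/def2-SVP in the gas phase, and every other level named below is a single point on those geometries. How high does the barrier stand at the level of the geometry? What does each other level give for this same saddle point, and for the reaction energy? What does the dispersion term do to the barrier?

The setting, unless another is named: electronic energy, B3LYP-D3(BJ)/def2-SVP, the gas phase, with a barrier measured from the separated molecules. The step costs a barrier of 7.8 kcal/mol in electronic energy above the separated molecules at B3LYP-D3(BJ)/def2-SVP in the gas phase. For the whole step, the calculation arrives at a reaction energy that comes to -43.1 kcal/mol in electronic energy between the separate, relaxed molecules of the two sides at B3LYP-D3(BJ)/def2-SVP in the gas phase.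

Removing the dispersion term leaves a barrier of 20.8 kcal/mol in electronic energy above the separated molecules at B3LYP/def2-SVP//B3LYP-D3(BJ)/def2-SVP in the gas phase. Between the two sides of the step, that level has a reaction energy that comes to -30.8 kcal/mol in electronic energy between the separate, relaxed molecules of the two sides at B3LYP/def2-SVP//B3LYP-D3(BJ)/def2-SVP in the gas phase. At B3LYP-D3(BJ)/def2-SVP, in electronic energy, the D3(BJ) dispersion term lowers the barrier, counted from the separated molecules, by 13.0 kcal/mol.

Next comes a change of basis set, with the dispersion term kept, and the calculation reaches a barrier of 10.2 kcal/mol in electronic energy above the separated molecules at B3LYP-D3(BJ)/6-31G(d)//B3LYP-D3(BJ)/def2-SVP in the gas phase. The matching figure for the whole step is a reaction energy that comes to -41.1 kcal/mol in electronic energy between the separate, relaxed molecules of the two sides at B3LYP-D3(BJ)/6-31G(d)//B3LYP-D3(BJ)/def2-SVP in the gas phase. Set against B3LYP-D3(BJ)/def2-SVP, B3LYP-D3(BJ)/6-31G(d)//B3LYP-D3(BJ)/def2-SVP raises the barrier, counted from the separated molecules, by 2.4 kcal/mol; both barriers are in electronic energy in the gas phase.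

Another functional on that same basis set yields a barrier of 12.5 kcal/mol in electronic energy above the separated molecules at M06-2X/6-31G(d)//B3LYP-D3(BJ)/def2-SVP in the gas phase. Its figure for the whole step is a reaction energy that comes to -47.4 kcal/mol in electronic energy between the separate, relaxed molecules of the two sides at M06-2X/6-31G(d)//B3LYP-D3(BJ)/def2-SVP in the gas phase. Set against B3LYP-D3(BJ)/def2-SVP, M06-2X/6-31G(d)//B3LYP-D3(BJ)/def2-SVP raises the barrier, counted from the separated molecules, by 4.7 kcal/mol; both barriers are in electronic energy in the gas phase.

The remaining level uses the basis set of the geometry, with another functional and the dispersion term, and yields a barrier of 6.1 kcal/mol in electronic energy above the separated molecules at PBE0-D3(BJ)/def2-SVP//B3LYP-D3(BJ)/def2-SVP in the gas phase. For the whole step it has a reaction energy that comes to -51.9 kcal/mol in electronic energy between the separate, relaxed molecules of the two sides at PBE0-D3(BJ)/def2-SVP//B3LYP-D3(BJ)/def2-SVP in the gas phase. Set against B3LYP-D3(BJ)/def2-SVP, PBE0-D3(BJ)/def2-SVP//B3LYP-D3(BJ)/def2-SVP lowers the barrier, counted from the separated molecules, by 1.7 kcal/mol; both barriers are in electronic energy in the gas phase.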